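`C[Se@@:5]([CH2:2][C:3](c1ccccc1F)=[CH2:7])=[O:6]`

C7-O6 has to be made and C2-Se5 has to be broken in the step `C[Se@@:5]([CH2:2][C:3](c1ccccc1F)=[CH2:7])=[O:6]>>C[Se:5][O:6][CH2:7][C:3](c1ccccc1F)=[CH2:2]`.

The step drawn here, read from left to right, is a [2,3]-sigmatropic rearrangement of an allylic sulfoxide or selenoxide (the Mislow-Evans type).

What is the molecule on the left? It is an allylic selenoxide, `[CH2:7]=[C:3]([CH2:2][Se@:5](C)=[O:6])c1ccccc1F`. Se5 carries a methyl group, the oxygen O6 by a double bond, and the methylene carbon C2, and it is drawn as a stereocentre. C2 is joined by a single bond to C3, and C3 is joined by a double bond to the methylene end C7.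

What stands at C3? Besides C2 and C7, this carbon carries a phenyl ring with a fluorine on the ring carbon beside the point of attachment. C3 bears no hydrogen.

What is the molecule on the right? It is `[CH2:2]=[C:3]([CH2:7][O:6][Se:5]C)c1ccccc1F`, an open chain in which O6 stands between Se5 and C7. Se5 there carries the methyl group and O6, and it is drawn with no stereocentre. C7 is a methylene carbon bound to O6 and C3.

What becomes of the bonds that link these atoms and stay in place? Se5-O6 drops to a single bond, C7-C3 drops to a single bond, and C3-C2 rises to a double bond, which makes C2 the new methylene end.

All energies are electronic energies in the gas phase; reaction energies are differences between the reactant and the product, each at its lowest located minimum; only the level of the energy changes: the geometries are those of B3LYP-D3(BJ)/def2-SVP.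

The reaction energy of this step is -13.6 kcal/mol at M06-2X/def2-TZVP, -12.2 kcal/mol at ωB97M-V/def2-TZVP; that is a shift of +1.4 kcal/mol.

In this class, with 139 steps counted, the median shift is +1.4 kcal/mol and eight of ten fall between 0.0 kcal/mol and +2.2 kcal/mol; this step is among those counted and lies inside that span.

With a further step of this class in hand, its reaction energy at M06-2X/def2-TZVP plus 1.4 kcal/mol stands for the one at ωB97M-V/def2-TZVP, allowing 1.4 kcal/mol (how far the span above reaches from its median); the margin is on the shift between the two levels alone, not on how accurate either level is.

Worked on this step, -13.6 kcal/mol plus 1.4 kcal/mol makes -12.2 kcal/mol: the value at ωB97M-V/def2-TZVP, to the tenth.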